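Problem: for the fragmentation `[H]/N=[C:3](/C)[CH2:9][N:7](C)[OH:2]>>C[N:7]=[CH2:9].[H]/N=[C:3](/C)[OH:2]`, how high is the barrier, and what is the reaction energy? The convention of the answer: barriers are counted from the reactant as the data set optimised it on its own; unless something else is named they are given in electronic energy, in the gas phase, at B3LYP-D3/TZVP. The RGD1 data set gives the energies, at B3LYP-D3/TZVP; ours, on the set's geometries, are the bond orders and charges, at B3LYP-D3(BJ)/def2-SVP; the set assigned the saddle point to this reaction with a trained classifier, and it reports no path followed from it at a DFT level.

Solution. The structures come before any number. In the reactant `[H]/N=[C:3](/C)[CH2:9][N:7](C)[OH:2]`, the methylene carbon C9 stands between the imine carbon C3 and the nitrogen N7, and N7 carries a methyl group and the hydroxyl oxygen O2. On the product side there are two molecules, `[CH2:9]=[N:7]C` and `[H]/N=[C:3](/C)[OH:2]`. Setting the two sides next to each other gives the list of changes. C9-C3 breaks. N7-O2 breaks. C3-O2 forms, so the hydroxyl group stands on the imine carbon in the product. C9-N7 rises to a double bond. The four reacting atoms O2, C3, C9 and N7 make up a ring of four atoms at the transition state, and the nitrogen of the imine group with its hydrogen stays outside that ring.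

What would one say of the barrier from the structures alone? The forecaster reasoned that a ring of four atoms in which two single bonds break and one forms should be electronically poorly matched and costly. It thought that three things would help: a weak nitrogen-oxygen bond in the hydroxylamine part, a lone pair on N7 that could go into the new double bond to C9, and an electrophilic imine carbon that the oxygen could engage. The forecaster judged that the two methyl groups would matter only mildly. Against these helps, the forecaster argued that the reactant would bring no pre-organisation toward the small ring.

For this case the calculation gives a barrier in electronic energy at B3LYP-D3/TZVP in the gas phase (above the reactant as the data set optimised it on its own) that comes to 62.8 kcal/mol. On the height of the barrier: the blind forecast of 46.0 kcal/mol for the barrier in electronic energy at B3LYP-D3/TZVP in the gas phase (above the reactant as the data set optimised it on its own) came out 16.8 kcal/mol too low.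

The next question is the geometry of the four-membered ring. The forecaster expected the new carbon-oxygen contact to be long at the saddle point. It expected the breaking carbon-carbon bond to be clearly stretched beyond a normal single bond. The calculated saddle point shows C3-O2 at 1.80 Å and C9-C3 at 1.79 Å and N7-O2 at 1.98 Å at the transition state. On the forming bond: the forecast of 1.95 Å for C3-O2 came out 0.15 Å too long, which counts as a hit. On the breaking carbon-carbon bond: the forecast of 2.05 Å for C9-C3 came out 0.26 Å too long.

How far has each bond changed there? A definition is needed: by bond order is meant the Wiberg bond order in the IAO basis, by charge the IAO charge, at B3LYP-D3(BJ)/def2-SVP on the data set's geometries. On the two breaking bonds: C9-C3 has made 37% of its change in bond order at the transition state, and N7-O2 has made 56% of its change in bond order. For the forming bond, C3-O2 has made 46% of its change in bond order. Between the two breaking bonds the calculation settles the matter: at the transition state, N7-O2 is further along than C9-C3. The bond between the methylene carbon and the nitrogen appears as C9-N7 with a bond order of 1.28 at the transition state. On the whole, the three forming and breaking bonds have made 47% of their change in bond order on average, and the saddle point is central. The calculation also gives a synchronicity of 0.90 at the transition state.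

Where does the charge sit in the ring? The calculation puts -0.56 e on O2 at the transition state and 0.32 e on C3.

What remains is the balance between the two sides. The calculation gives a reaction energy of -23.9 kcal/mol in electronic energy at B3LYP-D3/TZVP in the gas phase (between the molecules of the two sides, each as the data set optimised it on its own). For the back reaction, in which the two products join again, it gives a reverse barrier of 86.7 kcal/mol in electronic energy at B3LYP-D3/TZVP in the gas phase (above the separate products, each as the data set optimised it on its own).

Answer: a barrier of 62.8 kcal/mol in electronic energy at B3LYP-D3/TZVP in the gas phase (above the reactant as the data set optimised it on its own); a reaction energy of -23.9 kcal/mol in electronic energy at B3LYP-D3/TZVP in the gas phase (between the molecules of the two sides, each as the data set optimised it on its own).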